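Bonds in play, read off `CCC[S@:1]([CH2:3][C:5](C)=[CH2:9])=[N:4]C(C)=O>>CCC[S:1][N:4](C(C)=O)[CH2:9][C:5](C)=[CH2:3]`: C9-N4 forms and C3-S1 breaks. The step drawn here, read from left to right, is a [2,3] rearrangement of an allyl sulfilimine to an N-allyl sulfenamide.

Left side first, the sulfilimine `[CH2:9]=[C:5](C)[CH2:3][S@@:1](CCC)=[N:4]C(C)=O`. S1 has three partners: a propyl chain, the methylene carbon C3, and N4, which it holds through a drawn double bond. S1 is also drawn as a stereocentre. N4 has one further partner, the carbonyl carbon of an acetyl group. C3 is singly bonded to C5, and C5 carries a methyl group and a double bond to the methylene end C9.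

Right side, the sulfenamide `[CH2:3]=[C:5](C)[CH2:9][N:4]([S:1]CCC)C(C)=O`. S1 has two partners here, the propyl chain and N4, each through a single bond, and the drawing gives it no stereocentre. N4 has three partners: S1, the acetyl carbonyl carbon and C9. C9 is a methylene carbon between N4 and C5, while C3 is now the methylene end.

C5-C3 rises to a double bond. C9-C5 drops to a single bond. The sulfur-nitrogen bond is drawn double on the left and single on the right.

Electronic energies in the gas phase are used throughout; one set of geometries, optimised at B3LYP-D3(BJ)/def2-SVP, serves both levels; by reaction energy is meant the difference between the reactant and the product, each at its lowest located minimum. This step's reaction energy reads -27.2 kcal/mol at B3LYP-D3(BJ)/def2-SVP and -20.0 kcal/mol at ωB97M-V/def2-TZVP; that is a shift of +7.2 kcal/mol. Among the 70 steps counted for this class, the shift has its median at +6.8 kcal/mol; +5.8 kcal/mol to +8.2 kcal/mol holds eight of ten; among those counted, this step lies inside that span. With a further step of this class in hand, add 6.8 kcal/mol to the value at B3LYP-D3(BJ)/def2-SVP, and the result estimates that step's reaction energy at ωB97M-V/def2-TZVP, allowing 1.4 kcal/mol, that span's farthest reach from its median; what the margin covers is the shift's spread among the counted steps, not the error of either level. Applied to this step, the rule turns -27.2 kcal/mol into -20.4 kcal/mol (plus 6.8 kcal/mol), where ωB97M-V/def2-TZVP gives -20.0 kcal/mol, 0.4 kcal/mol away, inside the margin; the rule aside, 7.2 kcal/mol separates the value at B3LYP-D3(BJ)/def2-SVP from the value at ωB97M-V/def2-TZVP.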